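How high is the barrier that this ring must cross to begin moving? The drawing gives `c1[c:5](ccc(c1OCc1ccccc1)OC)[C@:7]1([CH2:8][CH2:2][C@@H:1]([CH2:6][CH2:9]1)[C:4](=O)O)[C:3]#N`. The moving part is the ring C7-C9-C6-C1-C2-C8, closed by the bond from C8 back to C7. C7 bears the aryl group through C5 and the nitrile through C3, and C1, across the ring, bears the carboxylic acid through C4. What happens here is a cyclohexane ring passing out of its chair. The aryl group carries a methoxy group and a benzyloxy group on neighbouring carbons. Coordinates and energies were computed with the neural network potential OrbMol v2.

The forecaster began from the chair, which it judged already comfortable: the aryl group and the acid lay equatorial, and only the slim, linear nitrile stood axial. That axial nitrile cost little, so leaving the chair relieved almost no strain, and the torsional penalty of the parent ring was taken to govern both numbers. The barrier was pictured as that of plain cyclohexane, at a half-chair-like point with several ring bonds nearly eclipsed, and was then raised a little, because the quaternary C7 made eclipsing around C8 and C9 costlier as the aryl group rotated or brushed the neighbouring ring hydrogens. The equatorial acid at C1 counted as a small burden, able to swing aside with little hindrance. In the twist-boat, the forecaster reasoned, the isoclinal positions at C7 eased the nitrile's contacts but pushed the aryl group toward the ring, and these effects nearly cancelled. The nitrile and acid shared a ring face, yet the nitrile pointed away, so a weak attraction from the acid hydrogen earned only a small stabilisation. The end point was therefore placed near the usual energy of a twist-boat.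

The two minima are a chair and a twist-boat. In the chair, C5 on C7 is equatorial, C3 on C7 is axial and C4 on C1 is equatorial. Whether this chair is the lower of the two was not computed. The measure is gas-phase electronic energy, from the first minimum, save where noted. The path crosses a saddle point 12.4 kcal/mol above the start in electronic energy. The path started from a single initial conformer. On the barrier in electronic energy the forecaster offered 10.8 kcal/mol, which is 1.6 kcal/mol too low. The same crossing carries 12.5 kcal/mol as the free energy of activation at 298 K (low modes treated after Grimme). The potential stands in for ωB97M-V/def2-TZVPD. The ring's puckering amplitude goes from 0.58 Å in the chair to 0.59 Å at the saddle point and to 0.79 Å in the twist-boat. The second minimum sits 6.4 kcal/mol above the first in electronic energy. The guess of 5.3 kcal/mol for the end minus the start in electronic energy came out 1.1 kcal/mol too low. The profile also holds a return barrier of 6.0 kcal/mol in electronic energy. In free energy at 298 K the end lies at 6.5 kcal/mol against the start. The inverted chair lies beyond this step and was not computed.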